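The bonds to make and break can be read straight off `C[C:4](=O)[O:8]/[C:9](C)=[CH:7]\[C:2](CC#N)=[O:5]>>C[C:4](=O)[O:5]/[C:2](CC#N)=[CH:7]\[C:9](C)=[O:8]`: O5-C4 forms and O8-C4 breaks. C4 is the carbonyl carbon of the acetyl group. On the left this group is bonded to O8, and on the right it is bonded to O5. The chain that carries it has to change as well. C2-C7 rises to a double bond and C9-O8 rises to a double bond, while O5-C2 drops to a single bond and C7-C9 drops to a single bond. C9 keeps its methyl group and C2 keeps its cyanomethyl group, so the two ends of the chain differ and the two sides are isomers.

As drawn, from left to right, this step is a 1,5-shift of an acyl group between the two oxygens of an enol ester of a 1,3-dicarbonyl compound.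

The saddle point and the minima on both sides were optimised at B3LYP-D3(BJ)/def2-SVP, and each of the other levels is a single-point energy on those same structures. Anyone planning to make one of these isomers has three questions. How high is the barrier for carrying the acetyl group from O8 to O5? How much does that figure depend on the level of theory? And what separates the two isomers in energy?

Unless something else is named, an energy here is an electronic energy at B3LYP-D3(BJ)/def2-SVP in the gas phase, and a barrier is counted from the reactant at its lowest located minimum.

Start with what each move away from the geometry's own level does to the barrier. In electronic energy in the gas phase, the change from B3LYP-D3(BJ)/def2-SVP to B3LYP/6-31G(d)//B3LYP-D3(BJ)/def2-SVP moves the barrier, counted from the reactant at its lowest located minimum, by 0.2 kcal/mol, which counts as about the same. Next in line, in electronic energy in the gas phase, the change from B3LYP-D3(BJ)/def2-SVP to B3LYP-D3(BJ)/6-31G(d)//B3LYP-D3(BJ)/def2-SVP moves the barrier, counted from the reactant at its lowest located minimum, by 0.2 kcal/mol, which counts as about the same. A different basis set comes next: in electronic energy in the gas phase, the change from B3LYP-D3(BJ)/def2-SVP to B3LYP-D3(BJ)/def2-TZVP//B3LYP-D3(BJ)/def2-SVP moves the barrier, counted from the reactant at its lowest located minimum, by 0.2 kcal/mol, which counts as about the same. The last move takes in another functional: in electronic energy in the gas phase, the change from B3LYP-D3(BJ)/def2-SVP to ωB97X-D/def2-TZVP//B3LYP-D3(BJ)/def2-SVP raises the barrier, counted from the reactant at its lowest located minimum, by 2.5 kcal/mol.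

Now the barriers themselves, level by level. With the saddle point and the minima on both sides kept as optimised at B3LYP-D3(BJ)/def2-SVP, the barrier in electronic energy above the reactant at its lowest located minimum in the gas phase comes to 13.0 kcal/mol at B3LYP-D3(BJ)/def2-SVP, 12.9 kcal/mol at B3LYP/6-31G(d), 12.8 kcal/mol at B3LYP-D3(BJ)/6-31G(d), 12.9 kcal/mol at B3LYP-D3(BJ)/def2-TZVP and 15.5 kcal/mol at ωB97X-D/def2-TZVP.

That leaves the two ends of the step, with the acetyl group on O8 in `C[C:4](=O)[O:8]/[C:9](C)=[CH:7]\[C:2](=[O:5])CC#N` and on O5 in `CC(=O)/C=C(/CC#N)OC(C)=O`. The calculation has a reaction energy in electronic energy between the separate, relaxed molecules of the two sides at B3LYP-D3(BJ)/def2-SVP in the gas phase that comes to 1.3 kcal/mol. Beside it stand a reaction energy in electronic energy between the separate, relaxed molecules of the two sides at B3LYP/6-31G(d)//B3LYP-D3(BJ)/def2-SVP in the gas phase that comes to 1.5 kcal/mol and a reaction energy in electronic energy between the separate, relaxed molecules of the two sides at B3LYP-D3(BJ)/6-31G(d)//B3LYP-D3(BJ)/def2-SVP in the gas phase that comes to 1.5 kcal/mol. The two remaining levels give a reaction energy in electronic energy between the separate, relaxed molecules of the two sides at B3LYP-D3(BJ)/def2-TZVP//B3LYP-D3(BJ)/def2-SVP in the gas phase that comes to 1.3 kcal/mol and a reaction energy in electronic energy between the separate, relaxed molecules of the two sides at ωB97X-D/def2-TZVP//B3LYP-D3(BJ)/def2-SVP in the gas phase that comes to 0.9 kcal/mol.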